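I start with what is drawn. The reactant `O=C1C=C[CH2:7][NH:1]1` is a five-membered ring. It holds a carbonyl group, a carbon-carbon double bond, a saturated carbon C7 and the nitrogen N1. C7 carries two hydrogens, H7a and H7b. On one side C7 is joined to N1, which bears a hydrogen of its own and sits next to the carbonyl carbon. On the other side C7 is joined to an alkene carbon.

Now the products. One is `[H][H]`, made of H7a and H7b. The other is `[O-]C1=CC=[C:7]=[NH+:1]1`, drawn with a negative oxygen and a positive nitrogen. So the bookkeeping is short. C7-H7a breaks. C7-H7b breaks. H7a-H7b forms. Both hydrogens leave the same carbon. C7 is drawn with a double bond to N1 and another to its carbon neighbour. The carbon-oxygen double bond and the old carbon-carbon double bond drop to single bonds, and the ring bond between them rises to a double bond.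

What would one expect from this alone? The forecaster reasoned that the two hydrogens on C7 are equivalent in the reactant. It reasoned that neither carbon-hydrogen bond should therefore stretch ahead of the other, so the two bonds would change together. The forecaster pictured a single stage with one transition state. It thought that the carbon-hydrogen bonds are strong and that two hydrogens on one carbon would overlap poorly. It reasoned that C7 would also have to build a cumulated centre inside a small ring while charge separates. The forecaster expected only slight relief from the nitrogen lone pair and from spreading charge onto oxygen, so the barrier should be very large. The forecaster judged the product to be costly, so the transition state would be late.

Now I walk the path. Two conventions come before anything else. For the energies, energies are given in electronic energy at B3LYP-D3(BJ)/def2-SVP in the gas phase, unless something else is named, and a barrier is counted from the minimum at the reactant end of the path. For the bonds, by bond order is meant the Wiberg bond order in the IAO basis, by charge the IAO charge.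

I stop at a point on the climb and look at the three atoms C7, H7a and H7b. What do the two carbon-hydrogen bonds look like side by side, and how close are the hydrogens? In the calculation, 25% into the stretch of the path in which the bonds change, the electronic energy at B3LYP-D3(BJ)/def2-SVP in the gas phase stands at 69.4 kcal/mol above the minimum at the reactant end of the path; H7a-H7b is 1.27 Å long (bond order 0.09), C7-H7a is 1.67 Å long (0.58), C7-H7b is 1.12 Å long (0.85).

I note the two carbon-hydrogen entries and move on. Where is the top? On the position of the saddle point, the transition state lies at 55% of the stretch of the path in which the bonds change. How do the bonds stand there? At the transition state, C7-H7a is further along than C7-H7b. And the new bond: at the transition state, H7a-H7b and C7-H7b are about equally far along.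

How high is the top? The path has an 84.4 kcal/mol barrier in electronic energy above the minimum at the reactant end of the path at B3LYP-D3(BJ)/def2-SVP in the gas phase. A single-point energy on the same geometry yields an 89.7 kcal/mol barrier in electronic energy above the minimum at the reactant end of the path at ωB97M-V/def2-TZVP//B3LYP-D3(BJ)/def2-SVP in the gas phase.

Next I go to the product end. I want to see how the hydrogen pair stands relative to C7, and what the energy is there. At that end, 99% into the stretch of the path in which the bonds change, the electronic energy at B3LYP-D3(BJ)/def2-SVP in the gas phase stands at 80.7 kcal/mol above the minimum at the reactant end of the path; H7a-H7b is 0.79 Å long (bond order 0.92), C7-H7a is 2.71 Å long (0.05), C7-H7b is 2.05 Å long (0.08).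

Now I settle the accounts, one by one. On the height: the blind forecast of 98.0 kcal/mol for the barrier in electronic energy above the minimum at the reactant end of the path at B3LYP-D3(BJ)/def2-SVP in the gas phase came out 13.6 kcal/mol too high. The blind forecast that the transition state would be late holds: judged by how far the bond changes have come, the transition state is late. As for the sequence of the two carbon-hydrogen bonds, the forecast that the two bonds would change together along the path has the numbers leaning against it: they put C7-H7a ahead of C7-H7b, though not by enough on every measure for a firm call. That leaves the shape of the path, where the forecast that the path would run in one stage does not hold: the path runs in two stages through a single transition state, with no minimum between them.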